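What could the forecaster see, and what could it not? You should be clear on this before anything else. It had the structures, the bonds that change, the level and the medium, and it had no number from the calculation. You can start from the same place, so here is the reaction as drawn: `CC/[CH:1]=[N+:5](/C)[CH2-:6].C/[CH:2]=[CH:3]/OC(F)(F)F>>CC[C@@H:1]1[N:5](C)[CH2:6][C@H:2](C)[C@H:3]1OC(F)(F)F`.

As drawn, from left to right, this step is a 1,3-dipolar cycloaddition of an azomethine ylide to an alkene.

Partner A is `[CH2-:6]/[N+:5](C)=[CH:1]\CC`, which bears C1, N5 and C6, and partner B is `C/[CH:2]=[CH:3]/OC(F)(F)F`, which bears C2 and C3.

Read the labels with me. C1 bears the ethyl group, N5 bears a methyl group and the formal positive charge, and C6 is a methylene end with the formal negative charge. C2 bears a methyl group, and C3 bears the trifluoromethoxy group through its oxygen. Two bonds form, C1-C3 and C6-C2. C1-N5 drops to a single bond, and so does C3-C2. The product ring has five atoms: N5, C1, C3, C2 and C6.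

So how high should the barrier be? The forecaster reasoned that partner A would be a strongly nucleophilic dipole with no stabilizing groups on carbon. It reasoned that partner B would be electron-rich, so the pairing should be mismatched. The forecaster judged that the reactivity of partner A would offset part of that mismatch, and it guessed a figure for the barrier above the complex.

What about the two new bonds? The forecaster reasoned that C6 would be the most nucleophilic atom of partner A. It expected the empty orbital of partner B to have its larger lobe on C2, so C6-C2 should be the shorter contact at the saddle point, but that premise is mistaken: an oxygen donor on C3 gives C2 the larger lobe of the filled orbital instead. The forecaster judged that C1-C3 would join two substituted carbons. In the same mistaken picture, it expected lone-pair donation from oxygen, which in fact mainly enriches C2, to deactivate C3 further, so C1-C3 should be the longer contact. The forecaster guessed a length for each. And the saddle point as a whole? The forecaster pictured long forming bonds and ring carbons only partly pyramidalized, and it concluded that the transition state would be central.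

Now open the calculation. The saddle point is a true one, with a single imaginary frequency of 264i cm-1. How long are the new bonds once they exist? The path ends with C1-C3 at 1.55 Å at the product end of the path and C6-C2 at 1.55 Å. Go back to the saddle point, where the optimised structure has C1-C3 at 2.41 Å at the transition state. The forecast of 2.38 Å for C1-C3 came out 0.03 Å too short, which counts as a hit. On the methylene side, you find C6-C2 at 2.54 Å. The forecast of 2.14 Å for C6-C2 came out 0.40 Å too short. Side by side, C1-C3 at the transition state, 2.41 Å, is shorter than C6-C2, 2.54 Å.

How far have the bonds come by then? For this question, the charges are IAO charges and the bond orders are of Wiberg's kind, in the IAO basis, at B3LYP-D3(BJ)/def2-SVP. The new contacts carry C1-C3 with a bond order of 0.24 at the transition state and C6-C2 with a bond order of 0.24. Within the partners, the structure keeps C1-N5 with a bond order of 1.33, C3-C2 with a bond order of 1.64 and C6-N5 with a bond order of 1.33. The two forming bonds have made 22% of their change in bond order on average. At the transition state, C1-C3 and C6-C2 are about equally far along. On the look of the saddle point as a whole, the blind forecast that the transition state would be central does not hold: the saddle point is early.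

Which way does charge go between the partners? Partner A has given up 0.17 e of charge at the transition state, and partner B has taken up 0.17 e of charge at the transition state. Now look at the frontier orbitals. The gap from the HOMO of partner B to the LUMO of partner A at B3LYP-D3(BJ)/def2-SVP, 7.1 eV, is larger than the gap from the HOMO of partner A to the LUMO of partner B at B3LYP-D3(BJ)/def2-SVP, 4.2 eV.

Turning to energies, here the level is ωB97M-V/def2-TZVP//B3LYP-D3(BJ)/def2-SVP in the gas phase, energies are told in electronic energy and a barrier is measured from the complex of the two partners, save where something else is named. What does it take to deform the partners into their saddle-point shapes? The electronic distortion energy of partner A at B3LYP-D3(BJ)/def2-SVP in the gas phase, 7.3 kcal/mol, and that of partner B, 7.2 kcal/mol, are about the same. Against that stands an electronic interaction energy of -17.3 kcal/mol between the two distorted partners at the transition state at B3LYP-D3(BJ)/def2-SVP in the gas phase. For the whole step, the calculation arrives at a reaction energy that comes to -65.9 kcal/mol in electronic energy between the minima at the two ends of the path at ωB97M-V/def2-TZVP//B3LYP-D3(BJ)/def2-SVP in the gas phase.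

And how high is the climb from the complex? The calculation gives a barrier of 6.0 kcal/mol in electronic energy above the complex of the two partners at ωB97M-V/def2-TZVP//B3LYP-D3(BJ)/def2-SVP in the gas phase. The blind forecast of 11.5 kcal/mol for the barrier in electronic energy above the complex of the two partners at ωB97M-V/def2-TZVP//B3LYP-D3(BJ)/def2-SVP in the gas phase came out 5.5 kcal/mol too high.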